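`COC(=O)c1ccc([S@:9]([CH2:2][CH3:7])=[O:3])cc1`

Which bonds change when this sulfoxide comes apart, and what does the calculation say of the step as a whole?

Look at the groups around the sulfur S9 and along the ethyl chain in the drawing: `COC(=O)c1ccc([S@:9]([CH2:2][CH3:7])=[O:3])cc1>>[CH2:7]=[CH2:2].COC(=O)c1ccc([S:9][OH:3])cc1`. As drawn, from left to right, this step is a sulfoxide syn elimination.

On the left stands one molecule, a sulfoxide whose sulfur S9 bears the oxygen O3 and an ethyl group, joined through its methylene carbon C2; the methyl carbon C7 of that group holds H7. S9 also bears a benzene ring, and para to S9 that ring carries a methyl ester group. S9 is drawn with a defined configuration on this side. On the right stand two molecules. One is ethene, `[CH2:7]=[CH2:2]`, made of C7 and C2. The other is the sulfenic acid `COC(=O)c1ccc([S:9][OH:3])cc1`, in which O3 is a hydroxyl oxygen on S9. The new bond on the product side is H7-O3. Gone are C2-S9 and H7-C7. C7-C2 rises to a double bond. The sulfur-oxygen link is drawn double on the left and single on the right.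

The two reaction energies told here are taken between the separate, relaxed molecules of the two sides, as the product side's energy less the reactant side's; in this class one molecule becomes two; everything here is at B3LYP-D3(BJ)/def2-SVP in the gas phase, the geometries and harmonic frequencies too; each species counts as an ideal gas at 1 atm, 298.15 K. In electronic energy the reaction energy is 13.5 kcal/mol, in free energy -0.5 kcal/mol: this step's correction comes to -14.0 kcal/mol. One molecule ends as two, so vibration has turned into free motion: the entropy term alone comes to -11.7 kcal/mol; the rest of the correction, -2.3 kcal/mol, is zero-point energy and thermal enthalpy. For the 8,144 computed steps of whatever class in which one molecule becomes two, the largest with 24 non-hydrogen atoms, -15.1 kcal/mol is the median correction, and from -17.1 kcal/mol to -13.3 kcal/mol lie four in five; for a similar step of a class not counted here: take 15.1 kcal/mol off its electronic reaction energy; margin 2.0 kcal/mol. The margin is too narrow for some kinds of splitting, though, which take off about 18 kcal/mol. The 93 steps counted for this class have their median correction at -15.5 kcal/mol, and four in five of the corrections lie between -17.1 kcal/mol and -14.4 kcal/mol; the step told here stands over that range. On a further step of the class the estimate of the reaction energy in free energy is its electronic reaction energy less 15.5 kcal/mol, give or take 1.6 kcal/mol (how far that range reaches from its median); the two margins come from how far the corrections scatter; the error of the level itself is in neither. On this step, by the count of molecules alone, 13.5 kcal/mol less 15.1 kcal/mol gives -1.6 kcal/mol, 1.1 kcal/mol from the computed -0.5 kcal/mol: inside the count's margin of 2.0 kcal/mol. With the class's median instead, 13.5 kcal/mol less 15.5 kcal/mol makes -2.0 kcal/mol, 1.5 kcal/mol away from the computed -0.5 kcal/mol, inside the class's margin of 1.6 kcal/mol; of the two the rule by the count of molecules lands nearer; since the class's margin is the longer side of the class's range, a step beyond the end nearer the median can still lie inside that margin. Oxidised sulfur needs a larger basis than def2-SVP. With the geometries unchanged, a better level, ωB97M-V/def2-TZVP, gives this step an electronic reaction energy of +20.1 kcal/mol. In free energy that makes +6.1 kcal/mol, which is uphill, not downhill.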